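Student: How close can a reading of the bare structures come to the saddle point of this ring opening?

Begin with what the forecaster could see, and what was hidden from it. It had the two reactants, `CC1C[CH:6](C)[CH:2]1[OH:8]` and `[NH:4]=[CH2:5]`, the single product `CC(C[CH:6](C)[CH2:5][NH2:4])[CH:2]=[O:8]`, the list of bonds that change, and the method of the calculation. It saw no energy, no length and no bond order.

The drawn structures say the following. In the reactant, C6 and C2 are neighbours in a four-membered carbon ring, C2 carries the hydroxyl oxygen O8, and O8 carries H8. The second reactant has a double bond between N4 and C5. In the product the four-membered ring is gone. C6-C2 breaks and O8-H8 breaks. C6-C5 forms and N4-H8 forms. C2-O8 rises to a double bond, and C5-N4 drops to a single bond. The six reacting atoms C6, C2, O8, H8, N4 and C5 make up a ring at the transition state.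

Now the reasoning of the forecaster. The forecaster pictured all of these changes as happening in one cyclic transition state. It reasoned that opening the small ring and making a carbonyl group should give a clear driving force. It thought that the nitrogen would take up the migrating hydrogen readily, and that the unsubstituted C5 should be open to attack. Against this, the forecaster argued that breaking a carbon-carbon single bond in this cyclic manner would be costly, and that gathering two molecules into a tight arrangement would add to the cost. From these two sides it guessed its barrier. For the geometry, the forecaster expected the new carbon-carbon contact to be long, since it thought that carbon-carbon bond making would be slow to develop in a cyclic transition state of this kind. It expected the hydrogen transfer to be further developed, with the oxygen-hydrogen bond stretched and the nitrogen close by. The forecaster judged that an energy-releasing reaction which needs a strong single bond to rupture should have a central transition state.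

Next, what the calculation gives for the geometry. The saddle point shows lengths of 2.57 Å for C6-C5 and 1.12 Å for N4-H8 and 2.09 Å for C6-C2 and 1.40 Å for O8-H8 at the transition state. To put the four bonds on one scale a definition is needed: by bond order is meant the Wiberg bond order in the IAO basis, by charge the IAO charge, at B3LYP-D3(BJ)/def2-SVP on the data set's geometries. On the two bonds to hydrogen: O8-H8 has made 71% of its change in bond order at the transition state, and N4-H8 has made 68% of its change in bond order. On the two bonds at C6: C6-C2 has made 47% of its change in bond order, and C6-C5 has made 25% of its change in bond order. Across the four: the four forming and breaking bonds have made 53% of their change in bond order on average.

For the energies a convention comes in: energies are given in electronic energy at B3LYP-D3/TZVP in the gas phase, unless something else is named, and a barrier is counted from the separate reactants, each as the data set optimised it on its own. Bond orders and charges are ours, at B3LYP-D3(BJ)/def2-SVP on the geometries of the RGD1 data set; the energies are that set's own, at B3LYP-D3/TZVP; the set assigned the saddle point to this reaction with a trained classifier, and it reports no path followed from it at a DFT level. For the forward direction the calculation gives a barrier of 35.9 kcal/mol in electronic energy at B3LYP-D3/TZVP in the gas phase (above the separate reactants, each as the data set optimised it on its own). Between the two sides it gives a reaction energy of -35.6 kcal/mol in electronic energy at B3LYP-D3/TZVP in the gas phase (between the molecules of the two sides, each as the data set optimised it on its own). For the way back it gives a reverse barrier in electronic energy at B3LYP-D3/TZVP in the gas phase (above the product as the data set optimised it on its own) that comes to 71.6 kcal/mol.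

Now the verdicts, item by item. On the new carbon-carbon contact: the blind forecast of 2.20 Å for C6-C5 at the transition state is 0.37 Å shorter than the calculated value. On the bond that gives up the hydrogen: the forecast of 1.20 Å for O8-H8 is 0.20 Å shorter than the calculated value. On the barrier: the blind forecast of 32.0 kcal/mol for the barrier in electronic energy at B3LYP-D3/TZVP in the gas phase (above the separate reactants, each as the data set optimised it on its own) lies 3.9 kcal/mol under the calculated value. On the position of the saddle point: the blind forecast that the transition state would be central holds: the transition state is central. A second calculation, at the more reliable ωB97M-V/def2-TZVP//B3LYP-D3(BJ)/def2-SVP and with each molecule at its lowest located minimum, gives this step a forward barrier of 43.7 kcal/mol.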